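Start with the drawing: `Fc1ccc([N:2]=[N+:4]=[N-:5])cc1.Cl[C:7]#[CH:8]>>Fc1ccc(-[n:2]2[n:4][n:5][c:7](Cl)[cH:8]2)cc1`. What sits on the reacting atoms? On the left, N2 is the azide nitrogen that carries the fluorophenyl group, N5 is the end nitrogen of the chain, and N4 stands between them. In the alkyne, C7 carries the chlorine and C8 carries the hydrogen. Now look at the right side, and you can see where each of them goes. N2-C8 forms, N5-C7 forms, and a five-membered ring of N2, N4, N5, C7 and C8 closes, with the fluorophenyl group on N2, the chlorine on C7 and the hydrogen on C8.

As drawn, from left to right, this step is a 1,3-dipolar cycloaddition of an azide to an alkyne.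

The saddle point of this step and the minima on both sides were optimised at B3LYP-D3(BJ)/def2-SVP in gas phase, and every other level you meet today is a single point on those structures. Two questions stand open. How high is the barrier at the level of the structures themselves? And what do the other levels give for this same saddle point?

Unless the sentence names something else, read every energy as electronic energy at B3LYP-D3(BJ)/def2-SVP in the gas phase and every barrier as measured from the separated molecules.

Take the level of the structures to begin with. For the climb from the two molecules, the calculation gives a barrier of 16.2 kcal/mol in electronic energy above the separated molecules at B3LYP-D3(BJ)/def2-SVP in the gas phase. The step as a whole comes with a -74.7 kcal/mol reaction energy in electronic energy between the separate, relaxed molecules of the two sides at B3LYP-D3(BJ)/def2-SVP in the gas phase.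

What happens when you keep the structures and swap the basis set? Your next level is B3LYP-D3(BJ)/6-31G(d). The single point on the saddle point yields a barrier of 14.2 kcal/mol in electronic energy above the separated molecules at B3LYP-D3(BJ)/6-31G(d)//B3LYP-D3(BJ)/def2-SVP in the gas phase. Across the whole step, you get a -78.3 kcal/mol reaction energy in electronic energy between the separate, relaxed molecules of the two sides at B3LYP-D3(BJ)/6-31G(d)//B3LYP-D3(BJ)/def2-SVP in the gas phase. And the shift in the barrier? With B3LYP-D3(BJ)/def2-SVP as the reference, B3LYP-D3(BJ)/6-31G(d)//B3LYP-D3(BJ)/def2-SVP gives a barrier, counted from the separated molecules, that is 2.0 kcal/mol lower, in electronic energy in the gas phase.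

Now for the last level, where functional and basis set both differ: M06-2X/def2-TZVP. Its single point on the saddle point returns a barrier of 24.1 kcal/mol in electronic energy above the separated molecules at M06-2X/def2-TZVP//B3LYP-D3(BJ)/def2-SVP in the gas phase. For the whole step, you have a -72.1 kcal/mol reaction energy in electronic energy between the separate, relaxed molecules of the two sides at M06-2X/def2-TZVP//B3LYP-D3(BJ)/def2-SVP in the gas phase. What is the shift in the barrier this time? With B3LYP-D3(BJ)/def2-SVP as the reference, M06-2X/def2-TZVP//B3LYP-D3(BJ)/def2-SVP gives a barrier, counted from the separated molecules, that is 7.9 kcal/mol higher, in electronic energy in the gas phase.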